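`C[C:2]1=[C:4](C)[C@@H:7](Cl)[C:3]1=O>>C[C:2](/[C:4](C)=[CH:7]/Cl)=[C:3]=O`

`C[C:2]1=[C:4](C)[C@@H:7](F)[C:3]1=O>>C[C:2](/[C:4](C)=[CH:7]/F)=[C:3]=O`

One class holds both reactions shown: taken from left to right as drawn, either one is an electrocyclic ring opening of a cyclobutenone to a vinylketene.

The chloro member and the fluoro member share one skeleton and one set of bond changes. On the left-hand side of each stands a four-membered ring with a carbonyl group in it. The ring atoms are C2, C4, C7 and C3: C3 carries the carbonyl oxygen, C2 and C4 are joined by the ring double bond and each carries a methyl group, and C7 carries one hydrogen and the halogen. On the right-hand side stands an open chain. C3-C7 breaks, so the ring is gone. C3-C2 rises to a double bond, C4-C7 rises to a double bond, and C2-C4 drops to a single bond. The one changed group is that halogen: chlorine in the chloro member, fluorine in the fluoro member. On both sides it sits on C7, an atom whose bonds change: on the left-hand side at the ring carbon bonded to C3, on the right-hand side at the chain end, on the new double bond C4-C7.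

The four numbers rest on the structures optimised in the gas phase; both reaction energies are defined alike: the difference between the reactant and the product, each at its lowest located minimum, with the left-hand side subtracted; two reaction energies within 1.0 kcal/mol of each other are too close to call; otherwise the more negative one is named as the lower; the four reaction energies are electronic energies, computed at B3LYP-D3(BJ)/def2-SVP. In the gas phase the reaction energy of the chloro member is 3.1 kcal/mol and that of the fluoro member 4.1 kcal/mol, 1.0 kcal/mol from each other: no lower member is named. In a conductor-like polarizable continuum model of acetonitrile, 6.2 kcal/mol is computed as the reaction energy of the chloro member, 7.5 kcal/mol as that of the fluoro member: the chloro member is lower in reaction energy by 1.3 kcal/mol. The difference, the fluoro member's reaction energy less the chloro member's, is itself a reaction energy: that of a formal exchange, the fluoro member's reaction run forwards and the chloro member's run backwards. The shifts from the gas phase to the conductor-like model of acetonitrile are +3.1 kcal/mol (the chloro member) and +3.4 kcal/mol (the fluoro member); that takes the difference from +1.0 kcal/mol to +1.3 kcal/mol: a change of 0.3 kcal/mol. For 275 counted pairs from 256 reactions of the class, one reaction energy shifts by 1.8 kcal/mol and a pair's difference by 0.5 kcal/mol (median sizes); in eight pairs out of ten the difference changes by 1.0 kcal/mol at most; 198 pairs can be ranked in the gas phase, and in the conductor-like model of acetonitrile the ranking is unchanged in 184, reversed in none and lost, as too close, in 14; this pair is one of the pairs counted for the class. Given a further pair from this class, take the difference as it stands in the gas phase and use that value in the conductor-like model of acetonitrile: eight pairs out of ten stay within 1.0 kcal/mol; the ranking is kept in 184 of 198 ranked pairs; for a single reaction energy the median shift is 1.8 kcal/mol: at least twice a difference's 0.5 kcal/mol; the 1.0 kcal/mol reflects how the differences scatter, not how accurate the continuum model is. In this pair the difference changes by 0.3 kcal/mol, within the rule's 1.0 kcal/mol; the call is too close in the gas phase; in the conductor-like model of acetonitrile the lower reaction energy belongs to the chloro member.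

How often such an estimate holds was counted on some computed cases of the class; for further cases it may hold less often.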